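The methyl ester and the para-bromophenyl group stand on neighbouring alkene carbons of the bicycle in this reaction: `COC(=O)[C:8]1=[C:3](c2ccc(Br)cc2)[C@H:5]2O[C@@H:7]1[CH:6]=[CH:9]2>>COC(=O)[c:8]1[c:3](-c2ccc(Br)cc2)[cH:5]o[cH:7]1.[CH:9]#[CH:6]`. As drawn, from left to right, this step is a retro-Diels-Alder loss of an alkyne from a 7-oxanorbornadiene to a furan.

The ester sits on C8 and the bromophenyl group on C3, and these two carbons share a double bond. C3 is bonded to the bridgehead C5, and C8 to the bridgehead C7. Each bridgehead carries one hydrogen and is bonded to the bridging oxygen. The second alkene, C6-C9, has no substituent at all: C6 and C9 each carry one hydrogen, with C6 bonded to C7 and C9 bonded to C5. Read as a skeleton, the carbons make a six-membered ring, and the oxygen spans it from C5 to C7. That gives two five-membered rings sharing the oxygen: one holds C3 and C8, the other holds C6 and C9.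

Two bonds break, C5-C9 and C7-C6. These are the two single bonds that tie the bare alkene to the bridgeheads. No new bond joins atoms that were apart in the reactant; the work is all in the bond orders. C5-C3 rises to a double bond, C8-C7 rises to a double bond, and C3-C8 drops to a single bond. C6-C9, a double bond in the reactant, ends as the triple bond of acetylene, which carries away the two unsubstituted carbons. The ring with the ester and the bromophenyl group on it is now a furan.

On geometries from B3LYP-D3(BJ)/def2-SVP throughout: electronic energies in the gas phase, with barriers from the reactant at its lowest located minimum. The barrier of this step: 39.6 kcal/mol at M06-2X/def2-TZVP; 42.9 kcal/mol at ωB97M-V/def2-TZVP; the move, +3.3 kcal/mol. Its class, 153 steps computed alike, has a median of +3.8 kcal/mol for that change, with eight of ten from +3.4 kcal/mol to +4.3 kcal/mol: this step lies under the lower end of that span. In eight of ten or more of these steps the class's median, added to the barrier at M06-2X/def2-TZVP, gave the barrier at ωB97M-V/def2-TZVP to within 0.5 kcal/mol: on a next step of the class computed alike allow for that much. This step's own sum, 43.4 kcal/mol, misses its barrier at ωB97M-V/def2-TZVP by 0.5 kcal/mol: within the allowance.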